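`C/[CH:7]=[N+:5](/C)[O-:4].[CH:9]#[CH:8]>>C[C@@H:7]1[N:5](C)[O:4][CH:8]=[CH:9]1`

`CC(C)(C)/[CH:7]=[N+:5](/C)[O-:4].[CH:9]#[CH:8]>>CC(C)(C)[C@H:7]1[N:5](C)[O:4][CH:8]=[CH:9]1`

The two reactions drawn here belong to one class: read from left to right, each is a 1,3-dipolar cycloaddition of a nitrone to an alkyne.

Both reactions share one alkyne, ethyne, whose carbons C9 and C8 each carry a single hydrogen, and both share the nitrone core: C7 is double-bonded to N5, N5 bears a methyl group and the formal positive charge, and O4 on N5 bears the formal negative charge. In the methyl member and in the tert-butyl member alike, two new bonds form, C7-C9 and O4-C8. Each end of the alkyne joins one end of the three-atom unit O4, N5, C7. No bond breaks as drawn. C7-N5 is double in the nitrone and single in the product; C9-C8 is triple in the alkyne and double in the product. The formal charges on N5 and O4 are absent from the product. The one group that differs stands directly on C7, an atom that takes up a new bond: a methyl group in the methyl member, a tert-butyl group in the tert-butyl member. C7 also carries one hydrogen in each. The products are neutral rings of five atoms, running O4, N5, C7, C9, C8, with C8 and C9 joined by a double bond, a methyl group on N5, and the varied group on C7, a stereocentre as drawn.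

Two barriers that lie 1.0 kcal/mol or less apart count as too close to call; both members' barriers are counted from the separated molecules; the numbers compared are electronic energies at B3LYP-D3(BJ)/def2-SVP; each structure is the one optimised in the gas phase, with the solvent model added by a single-point calculation.

For the methyl member the barrier in the gas phase is 9.6 kcal/mol, for the tert-butyl member it is 11.6 kcal/mol: the methyl member has the lower barrier, by 2.0 kcal/mol.

In a conductor-like polarizable continuum model of acetonitrile one finds a barrier of 13.6 kcal/mol for the methyl member and of 15.2 kcal/mol for the tert-butyl member, a gap of 1.6 kcal/mol with the methyl member as the lower.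

The methyl member's barrier moves by +4.0 kcal/mol from the gas phase to the conductor-like model of acetonitrile, the tert-butyl member's by +3.6 kcal/mol; the gap, the tert-butyl member's barrier less the methyl member's, goes from +2.0 kcal/mol to +1.6 kcal/mol: a move of 0.4 kcal/mol.

Among 438 counted pairs that 420 reactions of the class form, the median size of a barrier's move is 4.0 kcal/mol, that of a gap's move 0.4 kcal/mol; 0.9 kcal/mol or less is the move of eight gaps in ten; of the 285 pairs with a called gap in the gas phase the order is the same in the conductor-like model of acetonitrile for 244, the other way round for 2 and too close to call for 39; this pair is one of those counted.

Turning to a further pair of the class, carry the gap over from the gas phase to the conductor-like model of acetonitrile unchanged and allow 0.9 kcal/mol, which covers eight cases of ten; a barrier by itself moves by 4.0 kcal/mol in the median, at least twice as far as a gap (0.4 kcal/mol); what is counted is what the change of medium does to a pair's gap, not the error of the continuum model.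

Worked on this pair: a move of 0.4 kcal/mol, within the allowance of 0.9 kcal/mol; the methyl member has the lower barrier in the gas phase and in the conductor-like model of acetonitrile alike: the order holds.

How often such an estimate holds was counted on some computed cases of the class; for further cases it may hold less often.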